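The question is how high the transition state of `[CH2:2]=[NH+:6][CH2-:1].COC[C:4](C)=[CH2:7]>>COC[C@:4]1(C)[CH2:1][NH:6][CH2:2][CH2:7]1` lies and what it looks like.

The forecaster could see the structures, the bonds that change, the level and the medium, but it could see none of the numbers of the calculation. The step drawn here, read from left to right, is a 1,3-dipolar cycloaddition of an azomethine ylide to an alkene. Partner A is `[CH2:2]=[NH+:6][CH2-:1]`, which bears C1, C2 and N6, and partner B is `[CH2:7]=[C:4](C)COC`, which bears C4 and C7.

The drawing alone gives a good deal. In partner A, N6 bears the formal positive charge, C2 is double-bonded to it, and C1 bears the formal negative charge. In partner B, C7 is a bare methylene end, while C4 carries a methyl group and a methoxymethyl group. Two bonds form, C2-C7 and C1-C4, and C7-C4 and C2-N6 each drop to a single bond. The product ring holds five atoms: N6, C1, C4, C7 and C2. C4 ends up bonded to four carbons.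

The forecaster reasoned that partner A had no stabilizing groups and was a very reactive dipole. A dipole of that kind should add to a simple alkene with ease. It reasoned that the methyl and methoxymethyl groups were only weakly donating and would polarize the alkene very little. The forecaster expected these same groups to hold back bond formation at C4 and to leave the terminal carbon C7 free to bond sooner. Those groups should also add something to the barrier of an unsubstituted alkene, and the forecaster settled on a figure on that basis of reasoning alone. It expected C2-C7 to be clearly the shorter of the two forming bonds at the saddle point, with C1-C4 still long. The forecaster reasoned that a very reactive dipole and a strongly exothermic step would place the transition state early.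

The calculation takes over from here, with the geometry to begin with. The saddle point is the exo one, its reacting atoms form a ring of five atoms, and it has a single imaginary frequency of 269i cm-1. The optimised structure has C2-C7 measuring 2.48 Å at the transition state. The forecast of 2.20 Å for C2-C7 was 0.28 Å too short. The second forming bond comes next, with C1-C4 measuring 2.51 Å. The forecast of 2.50 Å for C1-C4 was 0.01 Å too short, which counts as a hit. In the finished ring the calculation has C2-C7 measuring 1.54 Å at the product end of the path and C1-C4 measuring 1.58 Å.

How far have the bonds come at the saddle point? The charges are IAO charges and the bond orders are of Wiberg's kind, in the IAO basis, at B3LYP-D3(BJ)/def2-SVP. The forming bonds show a bond order of 0.26 for C2-C7 at the transition state and a bond order of 0.22 for C1-C4. Inside the partners the same structure has a bond order of 1.35 for C2-N6, a bond order of 1.65 for C7-C4 and a bond order of 1.35 for N6-C1. C2-C7 has made 24% of its change in bond order, and C1-C4 has made 22% of its change in bond order. On average the two forming bonds stand at 23% of their change in bond order. On the place of the saddle point along the path, the blind forecast that the transition state would be early holds: the saddle point is early. The path runs in one stage, and along the path C2-C7 and C1-C4 change together. C2-C7 and C1-C4 are about equally far along at the transition state, with a synchronicity of 0.96 at the transition state.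

The electrons come next. The frontier orbitals of the separate partners give one comparison: the gap from the HOMO of partner B to the LUMO of partner A at B3LYP-D3(BJ)/def2-SVP, 7.1 eV, is larger than the gap from the HOMO of partner A to the LUMO of partner B at B3LYP-D3(BJ)/def2-SVP, 4.5 eV. Partner A has given up 0.13 e of charge at the transition state, and partner B has taken up 0.13 e of charge at the transition state. The two carbon ends of partner A start with a charge of -0.37 e on C2 at the reactant end of the path and a charge of -0.37 e on C1. At the saddle point they carry a charge of -0.29 e on C2 at the transition state and a charge of -0.30 e on C1.

Energies close the answer. Unless something else is named, an energy here is an electronic energy with zero-point energy at ωB97M-V/def2-TZVP on geometries from B3LYP-D3(BJ)/def2-SVP in the gas phase and a barrier is counted from the separated molecules. Bending the partners into their saddle-point shapes has a price, and the electronic distortion energy of partner A at B3LYP-D3(BJ)/def2-SVP in the gas phase, 5.6 kcal/mol, and that of partner B, 5.7 kcal/mol, are about the same. Against this stands an electronic interaction energy of -12.2 kcal/mol between the two distorted partners at the transition state at B3LYP-D3(BJ)/def2-SVP in the gas phase. The step as drawn comes with a -67.0 kcal/mol reaction energy in electronic energy with zero-point energy between the separate, relaxed molecules of the two sides at ωB97M-V/def2-TZVP//B3LYP-D3(BJ)/def2-SVP in the gas phase. The height of the saddle point remains. The barrier in electronic energy with zero-point energy above the separated molecules in the gas phase, always with the saddle point and the minima on both sides as optimised at B3LYP-D3(BJ)/def2-SVP, comes to 3.5 kcal/mol at ωB97X-D/6-311+G(d,p), 2.6 kcal/mol at ωB97X-D/def2-SVP, 4.7 kcal/mol at ωB97X-D/def2-TZVP and 3.5 kcal/mol at ωB97M-V/def2-TZVP. The blind forecast of 11.0 kcal/mol for the barrier in electronic energy with zero-point energy above the separated molecules at ωB97M-V/def2-TZVP//B3LYP-D3(BJ)/def2-SVP in the gas phase was 7.5 kcal/mol too high.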